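As drawn, the step is `CC(C)/[CH:7]=[S+:8]/[O-:5].C[C:6](c1ccco1)=[CH2:9]>>CC(C)[C@@H:7]1[S:8][O:5][C@:6](C)(c2ccco2)[CH2:9]1`. On the left, C7 carries an isopropyl group and one hydrogen and is double-bonded to S8, which bears a formal positive charge; S8 in turn holds O5, which bears a formal negative charge. The three atoms C7, S8 and O5 make up a chain whose two ends, C7 and O5, are the atoms that take on new partners. The second reactant is an alkene with two unlike ends: C9 is a bare methylene end carrying two hydrogens, whereas C6 carries a methyl group and a furan ring, attached through the ring carbon next to the furan oxygen. The furan ring holds no reacting atom and is drawn the same on both sides of the arrow.

Which ends meet? The connectivity of the product answers that: C7 is bonded to C9, and O5 is bonded to C6. The carbon with the isopropyl group thus meets the methylene end, and the oxygen meets the carbon with the methyl group and the furan ring. S8 gains no new partner; it stays bonded to C7 and O5 and stands between them in the product ring. That ring, as drawn, holds five atoms, in the order C7, S8, O5, C6, C9, and the drawn product carries no formal charges. C7 and C6 are stereocentres in the product, C7 with its isopropyl group and hydrogen, C6 with its methyl group and furan ring. The transition state between the two sides is exo, and at that saddle point the reacting atoms form a ring of five atoms. Endo and exo go by the alkene's methyl group here, and not by its aryl group. What remains is the height of the barrier.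

No structure was relaxed in a solvent: each number there rests on single points at the gas-phase geometries and is set against the gas phase; energies are electronic, at B3LYP-D3(BJ)/def2-SVP, the barrier counted from the complex of the two partners; 0.5 kcal/mol or less counts as about the same. The calculation gives this addition a barrier of 10.2 kcal/mol in the gas phase. In the conductor-like model acetonitrile lowers the barrier by 1.2 kcal/mol and toluene lowers it by 0.6 kcal/mol. In SMD acetonitrile lowers the barrier by 1.2 kcal/mol and toluene lowers it by 0.6 kcal/mol. The conductor-like model and SMD lie within 0.5 kcal/mol of each other in the barrier, for each solvent. The charges are IAO charges. The labelled atoms are C7, S8, O5, C6 and C9 as drawn: C7-C9 and O5-C6 form, C7-S8 and C9-C6 drop to single bonds, and S8-O5 is drawn as a single bond on both sides. At the transition state the labelled atoms bear 0.23 e less charge, signs aside, than at the reactant end of the path. Take 100 steps computed alike whose labelled atoms bear over 0.10 e less charge, signs aside, at the transition state: acetonitrile in the conductor-like model lowers the barrier in 31 of them, leaves it about the same in 35 and raises it in 34; this step is among the 31 with the lower barrier; in SMD acetonitrile lowers this step's barrier. B3LYP-D3(BJ)/def2-SVP puts this step's gas-phase barrier too low: on the same geometries ωB97M-V/def2-TZVP gives 18.1 kcal/mol.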